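`O=[N+]([O-])c1cccc([C:8]#[N+:7][O-:6])c1.C1[CH:2]=[CH:9]1`

Ring of five atoms at the transition state: C8, N7 and O6 from one molecule, C2 and C9 from the other. Sort out who brings what.

One reactant is `O=[N+]([O-])c1cccc(C#[N+][O-])c1`, with labels `O=[N+]([O-])c1cccc([C:8]#[N+:7][O-:6])c1`. It is a benzene ring with two groups meta to each other: a nitro group and a three-atom chain, C8, N7, O6. C8 sits directly on the benzene ring and is triply bonded to N7. N7 carries a formal plus charge and O6 a formal minus charge. O6 is terminal, bonded to N7 alone.

The other reactant is `C1=CC1`, with labels `C1[CH:2]=[CH:9]1`: a three-membered carbon ring with no substituents. C2 and C9 are the double-bonded pair, each with one hydrogen. The third ring atom is a methylene group joined to both. As drawn, swapping C2 and C9 gives the same molecule.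

Whole reaction: `O=[N+]([O-])c1cccc([C:8]#[N+:7][O-:6])c1.C1[CH:2]=[CH:9]1>>O=[N+]([O-])c1cccc([C:8]2=[N:7][O:6][C@H:9]3C[C@@H:2]23)c1`. In this one step, C8-C2 forms and O6-C9 forms. C8-N7 drops to a double bond, and C2-C9 drops to a single bond. The formal charges on N7 and O6 are gone in the product.

The product is `O=[N+]([O-])c1cccc(C2=NO[C@H]3C[C@@H]23)c1`, with labels `O=[N+]([O-])c1cccc([C:8]2=[N:7][O:6][C@H:9]3C[C@@H:2]23)c1`. It is bicyclic: a five-membered ring holding one nitrogen and one oxygen, fused to a three-membered carbon ring. Walking round the new ring: C8, double bond to N7, on to O6, then C9, then C2, and back to C8. The two rings share the edge between C2 and C9, and the methylene group still bridges it. The benzene ring stays on C8, with the nitro group still meta to that position. C2 and C9 each keep their hydrogen and are stereocentres in the drawing.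

54 reactions that we have computed ourselves make up a card of this reaction's class: each, as drawn, a 1,3-dipolar cycloaddition of a nitrile oxide to an alkene, each with a path that joins its two ends; all of them pair a nitrile oxide with a cyclopropene. A barrier counts from the separated molecules; all energies are electronic, at ωB97M-V/def2-TZVP//B3LYP-D3(BJ)/def2-SVP in the gas phase. The card's barriers have a median of 9.7 kcal/mol; eight of ten lie between 8.6 kcal/mol and 12.7 kcal/mol. Tried on its own members, each left out in turn, the median of the others misses the calculated barrier by 1.4 kcal/mol on the mean; 70% of these estimates lie within two kcal/mol. Made without this reaction, the estimate is 9.7 kcal/mol. The calculation gives a barrier of 8.9 kcal/mol. Among the card's barriers this one lies inside the span that holds eight of ten. At 0.8 kcal/mol too high, the estimate's miss is smaller than the card's mean error of 1.4 kcal/mol. At the saddle point, for C8-C2 the card's middle eight tenths run from 2.26 Å to 2.31 Å, the card's estimate is 2.28 Å, the calculated length 2.29 Å; for O6-C9 the card's middle eight tenths run from 2.35 Å to 2.52 Å, the card's estimate is 2.43 Å, the calculated length 2.45 Å. Judged by how far the bond changes have come, the transition state is early.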